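`[CH2:9]=[NH+:4][CH2-:3].Fc1c(F)c(F)c([C:2]#[CH:5])c(F)c1F>>Fc1c(F)c(F)c([C:2]2=[CH:5][CH2:9][NH:4][CH2:3]2)c(F)c1F`

`[CH2:9]=[NH+:4][CH2-:3].Fc1ccccc1[C:2]#[CH:5]>>Fc1ccccc1[C:2]1=[CH:5][CH2:9][NH:4][CH2:3]1`

One class holds both reactions shown: taken from left to right as drawn, either one is a 1,3-dipolar cycloaddition of an azomethine ylide to an alkyne.

Swap the benzene ring on C2 and you have the one change between the two reactions: the pentafluorophenyl member carries five fluorines on that ring, while the 2-fluorophenyl member carries one, on the ring carbon next to the carbon bonded to C2, with hydrogens on the other four positions. On the left-hand side of each reaction stand two molecules. One is the same azomethine ylide in both, a chain of C9, N4 and C3 with a double bond C9-N4, a positive charge on N4 and a negative charge on C3. The other is the alkyne, with a triple bond C5-C2, a hydrogen on C5 and the substituted ring on C2. On the right-hand side of each stands one molecule, holding a five-membered ring of C2, C5, C9, N4 and C3 with no formal charge on it. Two bonds are new there: C9-C5 forms and C3-C2 forms. C9-N4 drops to a single bond, and C5-C2, drawn triple on the left-hand side, is drawn double on the right-hand side. No bond between two atoms is gone altogether. The changed group sits directly on C2 on both sides, and C2 is one of the atoms whose bonds change: an end of the triple bond on the left-hand side, a ring carbon of the new double bond on the right-hand side.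

The level B3LYP-D3(BJ)/def2-SVP and the gas phase are common to the four reaction energies; reaction energies are ranked with their signs, the more negative being the lower, and not ranked at 1.0 kcal/mol or less apart; the structures of reactants and products were optimised once, at B3LYP-D3(BJ)/def2-SVP, and their harmonic frequencies come from that level too; right-hand side less left-hand side, taken between the separate, relaxed molecules of the two sides: that is either member's reaction energy; each free energy is that of ideal gases at 1 atm and 298.15 K; both reactions join two molecules into one; the entropy lost with the free motion of two molecules enters only the free energy, with a plus sign. The pentafluorophenyl member's reaction energy in electronic energy amounts to -85.2 kcal/mol, the 2-fluorophenyl member's to -84.4 kcal/mol: too close to call, the difference being 0.8 kcal/mol. In free energy, -67.3 kcal/mol is computed as the reaction energy of the pentafluorophenyl member, -65.9 kcal/mol as that of the 2-fluorophenyl member; the pentafluorophenyl member's reaction energy is the lower of the two, by 1.4 kcal/mol. The 2-fluorophenyl member's reaction energy less the pentafluorophenyl member's equals the energy of an exchange on paper, in which the 2-fluorophenyl member's reaction runs forwards and the pentafluorophenyl member's backwards. Between electronic energy and free energy the shifts in reaction energy are +17.9 kcal/mol for the pentafluorophenyl member, +18.5 kcal/mol for the 2-fluorophenyl member: the difference goes from +0.8 kcal/mol to +1.4 kcal/mol, a change of 0.6 kcal/mol. The count for this class covers 545 pairs built from 374 reactions: this change of the kind of energy shifts a reaction energy by 17.7 kcal/mol and the difference within a pair by 0.7 kcal/mol, median sizes; in eight pairs out of ten the difference changes by at most 1.6 kcal/mol; a lower member is named in electronic energy in 468 pairs; in free energy that member stays lower in 429, gives way in none, and the call is too close in 39; this pair was itself counted. For a pair of the class that was not counted, no correction is applied: the difference in electronic energy is taken over in free energy, and eight times out of ten that misses by 1.6 kcal/mol or less; the lower member stays the lower in 429 of 468 pairs that can be ranked; single reaction energies are shifted at least twice as much, 17.7 kcal/mol against 0.7 kcal/mol in the median; the accuracy of the harmonic treatment is not what these counts test. Held against that rule, this pair's difference changes by 0.6 kcal/mol, within the rule's 1.6 kcal/mol; and a ranking is possible in free energy (the pentafluorophenyl member lower) but not in electronic energy.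

How often such an estimate holds was counted on some computed cases of the class; for further cases it may hold less often.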